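What does it take for these two molecules to join into a ring?

To start with the frontier orbitals of the two molecules in `C1CC1[N+:3](=[CH2:9])[O-:5].CN(C)C(=O)[C:1]#[N:4]>>CN(C)C(=O)[C:1]1=[N:4][CH2:9][N:3](C2CC2)[O:5]1`, we need names: partner A is `[CH2:9]=[N+:3]([O-:5])C1CC1`, which bears N3, O5 and C9, and partner B is `CN(C)C(=O)[C:1]#[N:4]`, which bears C1 and N4. Partner A has the HOMO of partner A at -6.1 eV at B3LYP-D3(BJ)/def2-SVP and the LUMO of partner A at -0.7 eV at B3LYP-D3(BJ)/def2-SVP. Partner B has the HOMO of partner B at -7.5 eV at B3LYP-D3(BJ)/def2-SVP and the LUMO of partner B at -1.5 eV at B3LYP-D3(BJ)/def2-SVP. Which filled orbital and which empty orbital make the closer pair? The gap from the HOMO of partner A to the LUMO of partner B at B3LYP-D3(BJ)/def2-SVP, 4.7 eV, is smaller than the gap from the HOMO of partner B to the LUMO of partner A at B3LYP-D3(BJ)/def2-SVP, 6.7 eV. Does charge actually pass from one partner to the other on the way to the saddle point, and in which direction? Keep that question for later, and look at the drawing.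

As drawn, from left to right, this step is a 1,3-dipolar cycloaddition of a nitrone to a nitrile.

In partner A, N3 carries the formal positive charge and O5 the formal negative charge, and C9 is a methylene end doubly bonded to N3. The cyclopropyl group sits on N3. In partner B, C1 is triply bonded to N4, and C1 also bears the dimethylamide group through its carbonyl carbon. Which atoms meet which? Two bonds form: C9-N4 and O5-C1. The double bond C9-N3 drops to a single bond, and the triple bond N4-C1 is left as a double bond in the product. The product carries a ring of five atoms. Going round it, we meet C1, N4, C9, N3 and O5.

Now the open questions. Does an intermediate lie between the two ends? How far has each new bond come at the saddle point? Where does that point lie between reactants and product?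

The path has a single stage. Bond orders are Wiberg bond orders in the IAO basis and charges are IAO charges, at B3LYP-D3(BJ)/def2-SVP. The transition state has C9-N4 at 1.93 Å and O5-C1 at 1.94 Å at the transition state. The product end has C9-N4 at 1.46 Å at the product end of the path and O5-C1 at 1.36 Å. C9-N4 stands at 46% of its change in bond order at the transition state, and O5-C1 stands at 36% of its change in bond order. The two forming bonds have made 41% of their change in bond order on average, and the calculation assigns a synchronicity of 0.88 at the transition state. The bonds already present in the partners stand at C9-N3 with a bond order of 1.35 at the transition state, N4-C1 with a bond order of 2.40 and N3-O5 with a bond order of 1.14. The saddle point is central.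

Back to the question we kept: which way does charge go? Partner A has given up 0.07 e of charge at the transition state, and partner B has taken up 0.07 e of charge at the transition state. The oxygen carries -0.54 e on O5 at the reactant end of the path, set beside -0.44 e on O5 at the transition state.

How high is this saddle point? Barriers are counted from the complex of the two partners; unless something else is named they are given in electronic energy, in the gas phase, at ωB97M-V/def2-TZVP//B3LYP-D3(BJ)/def2-SVP. And how much does the answer depend on the functional and basis set? Keeping the structures of the saddle point and of the minima on both sides as B3LYP-D3(BJ)/def2-SVP gave them, the barrier in electronic energy above the complex of the two partners in the gas phase is 19.1 kcal/mol at B3LYP-D3(BJ)/def2-SVP, 15.9 kcal/mol at PBE0-D3(BJ)/def2-SVP, 21.3 kcal/mol at ωB97X-D/6-311+G(d,p), 21.6 kcal/mol at ωB97X-D/def2-TZVP and 20.7 kcal/mol at ωB97M-V/def2-TZVP.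

Where does the step end? The step closes with a -15.5 kcal/mol reaction energy in electronic energy between the minima at the two ends of the path at ωB97M-V/def2-TZVP//B3LYP-D3(BJ)/def2-SVP in the gas phase.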